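`FC(F)(F)[C:8]([CH:6]=[CH2:4])=[O:1].CCO[CH:2]=[CH2:7]`

The ring of atoms in which the bonds change at the saddle point has six members, running O1, C8, C6, C4, C7, C2 and back to O1, in the reaction drawn as `FC(F)(F)[C:8]([CH:6]=[CH2:4])=[O:1].CCO[CH:2]=[CH2:7]>>CCO[C@@H:2]1[O:1][C:8](C(F)(F)F)=[CH:6][CH2:4][CH2:7]1`. The step drawn here, read from left to right, is a hetero-Diels-Alder reaction of a heterodiene with an alkene. The heterodiene is `[CH2:4]=[CH:6][C:8](=[O:1])C(F)(F)F`: O1 is double-bonded to C8, C8 carries the trifluoromethyl group and is joined to C6, and C6 is double-bonded to the methylene end C4. The alkene is `[CH2:7]=[CH:2]OCC`: C2 carries the ethoxy group and one hydrogen and is double-bonded to the methylene end C7. The saddle point is the exo one, with ethoxy as the reference group. C4-C7 forms, joining the two methylene ends, and O1-C2 forms, joining the carbonyl oxygen to the carbon with the ethoxy group. C8-O1 drops to a single bond, C4-C6 drops to a single bond, C7-C2 drops to a single bond, and C6-C8 rises to a double bond. The new ring of the product `CCO[C@H:2]1[CH2:7][CH2:4][CH:6]=[C:8](C(F)(F)F)[O:1]1` has six members, one of them O1; C2 now bears O1 and the ethoxy oxygen, and C8 bears O1 and the trifluoromethyl group. In this class two molecules meet at the saddle point; its barriers here are measured from the separated molecules, at B3LYP-D3(BJ)/def2-SVP, gas phase, on that level's own geometries and harmonic frequencies. At absolute zero the vibrations still hold energy, the zero-point energy; its change up to the saddle point corrects the electronic barrier. With zero-point energy the barrier of this step reads 7.0 kcal/mol, in electronic energy 5.3 kcal/mol: they differ by the correction, +1.7 kcal/mol. In the 153 steps counted for this class the median correction is +1.7 kcal/mol, four in five from +1.4 kcal/mol to +2.0 kcal/mol; this step's correction lies inside that range. With 1.7 kcal/mol added, the electronic barrier met the barrier with zero-point energy within 0.3 kcal/mol in at least four of five counted steps; the same serves for a further step of the class. Here: 5.3 kcal/mol plus 1.7 kcal/mol makes 7.0 kcal/mol, against 7.0 kcal/mol computed: 0.0 kcal/mol apart, inside the margin.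

How often such an estimate holds was counted on some computed cases of the class; for further cases it may hold less often.

B3LYP-D3(BJ)/def2-SVP puts this step's electronic barrier too low: on the same geometries ωB97M-V/def2-TZVP gives 12.8 kcal/mol.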